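`FC(F)(F)[C:7]([CH:4]=[CH2:1])=[CH2:2].CN(C)C(=O)[CH:5]=[CH2:6]`

Two bonds have to form: C1-C6 and C2-C5. C4-C7 rises to a double bond. C1-C4, C7-C2 and C6-C5 each drop to a single bond. The alkene is `[CH2:6]=[CH:5]C(=O)N(C)C` in both reactions, with its dimethylamide group on C5. One thing differs, the group on C7 of the diene: `[CH2:1]=[CH:4][C:7](=[CH2:2])C(F)(F)F` carries a trifluoromethyl group there, `C=CC(=C)C` a methyl group.

Where does that put the change? C7 is one of the reacting atoms. It gets no new bond of its own, yet two of its bonds change order. Its neighbour C2 is an end of the diene and takes a new bond. The other end, C1, lies two bonds away from C7. What does the swap do to the barrier? What does it do to the two new bonds?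

I take the barrier now. The level is ωB97M-V/def2-TZVP//B3LYP-D3(BJ)/def2-SVP in the gas phase and the energies are given in electronic energy, unless something else is named; a barrier is counted from the separated molecules. For the two members, the calculation finds that going from the methyl member to the trifluoromethyl member lowers the barrier in electronic energy above the separated molecules at ωB97M-V/def2-TZVP//B3LYP-D3(BJ)/def2-SVP in the gas phase by 4.2 kcal/mol, from 17.4 kcal/mol to 13.2 kcal/mol.

Next I look at each transition state. Where on the path does it sit? The transition state is early in both members.

Now the bonds, one at a time. C2-C5 closes on the neighbour of C7. How far has it come in each member? C1-C6 closes at the other end of the diene. How far has that one come? Bond orders are Wiberg bond orders in the IAO basis, at B3LYP-D3(BJ)/def2-SVP. For these two bonds, the two members are about the same in the mean share of their change in bond order that the two forming bonds have made, the share of its change in bond order that C1-C6 has made and the share of its change in bond order that C2-C5 has made, all at the transition state.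

How evenly do the bonds change? In the optimised structures, the synchronicity at the transition state of the trifluoromethyl member, 0.85, is larger than that at the transition state of the methyl member, 0.79.

Where does the step end? Both products are six-membered carbon rings: `CN(C)C(=O)[C@@H:5]1[CH2:6][CH2:1][CH:4]=[C:7](C(F)(F)F)[CH2:2]1` and `C[C:7]1=[CH:4][CH2:1][CH2:6][C@H:5](C(=O)N(C)C)[CH2:2]1`. Each keeps its group on C7, with C4-C7 now the double bond. In the calculation, the reaction energy in electronic energy between the separate, relaxed molecules of the two sides at ωB97M-V/def2-TZVP//B3LYP-D3(BJ)/def2-SVP in the gas phase for the trifluoromethyl member, -50.7 kcal/mol, is lower than that for the methyl member, -47.8 kcal/mol.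

I turn to the geometry's own level for the barriers: the barrier in electronic energy above the separated molecules at B3LYP-D3(BJ)/def2-SVP in the gas phase for the methyl member, 10.7 kcal/mol, is higher than that for the trifluoromethyl member, 6.8 kcal/mol.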